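`N#Cc1cccc([C:3](=[O:8])[SiH3:6])c1`

A: Look at C3. It carries a double-bonded O8, a silyl group through Si6, and a benzene ring with a cyano group meta to C3. As drawn, the step is `N#Cc1cccc([C:3](=[O:8])[SiH3:6])c1>>N#Cc1cccc([C:3][O:8][SiH3:6])c1`.

B: What changes between the two sides?

A: On the right, Si6 sits on O8, and C3 holds just O8 and the ring. Si6-O8 forms and Si6-C3 breaks, while C3-O8 drops to a single bond.

A: The step drawn here, read from left to right, is a 1,2-shift of silicon from carbon to oxygen in an acylsilane.

B: What would a blind forecast expect from these structures?

A: The forecaster reasoned that the silicon-oxygen bond formed would be stronger than the silicon-carbon bond lost. The forecaster reasoned that this gain would be set against a lost carbon-oxygen double bond and a new divalent carbon. It reasoned that the siloxy oxygen and the ring would stabilise that carbon. It thought the meta cyano group would weaken the ring's help slightly. The forecaster concluded that the step would still be uphill, with the gain falling short of the cost.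

B: And the climb?

A: The forecaster pictured silicon bridging C3 and O8 at the transition state. The forecaster reasoned that the barrier would exceed the reaction energy and that this bridge would add a further cost.

B: How high is it?

A: First the convention: what follows is electronic energy at ωB97M-V/def2-TZVP on geometries from B3LYP-D3(BJ)/def2-SVP in the gas phase wherever nothing else is named, with each barrier counted from the reactant at its lowest located minimum. The calculation arrives at a barrier in electronic energy above the reactant at its lowest located minimum at ωB97M-V/def2-TZVP//B3LYP-D3(BJ)/def2-SVP in the gas phase that comes to 29.1 kcal/mol. On that height, the blind forecast of 31.0 kcal/mol for the barrier in electronic energy above the reactant at its lowest located minimum at ωB97M-V/def2-TZVP//B3LYP-D3(BJ)/def2-SVP in the gas phase was 1.9 kcal/mol too high, which counts as a hit.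

B: Now the other kinds of energy.

A: Zero-point energy brings a barrier in electronic energy with zero-point energy above the reactant at its lowest located minimum at ωB97M-V/def2-TZVP//B3LYP-D3(BJ)/def2-SVP in the gas phase that comes to 28.7 kcal/mol. Enthalpy comes with a barrier in enthalpy above the reactant at its lowest located minimum at ωB97M-V/def2-TZVP//B3LYP-D3(BJ)/def2-SVP in the gas phase that comes to 28.3 kcal/mol.

B: And free energy?

A: The free energy of activation is the difference in Gibbs energy between the saddle point and the reactant, the quantity that enters the rate. The harmonic treatment brings a barrier in free energy (harmonic, 1 atm) above the reactant at its lowest located minimum at ωB97M-V/def2-TZVP//B3LYP-D3(BJ)/def2-SVP in the gas phase that comes to 29.6 kcal/mol. The low modes after Grimme bring a barrier in free energy (low modes after Grimme, 1 atm) above the reactant at its lowest located minimum at ωB97M-V/def2-TZVP//B3LYP-D3(BJ)/def2-SVP in the gas phase that comes to 29.2 kcal/mol.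

B: What about the standard state?

A: The other standard state carries a barrier in free energy (harmonic, 1 M) above the reactant at its lowest located minimum at ωB97M-V/def2-TZVP//B3LYP-D3(BJ)/def2-SVP in the gas phase that comes to 29.6 kcal/mol and a barrier in free energy (low modes after Grimme, 1 M) above the reactant at its lowest located minimum at ωB97M-V/def2-TZVP//B3LYP-D3(BJ)/def2-SVP in the gas phase that comes to 29.2 kcal/mol.

B: Where else can the count start?

A: The path has its own reactant end, and that zero brings a barrier in electronic energy above the minimum at the reactant end of the path at ωB97M-V/def2-TZVP//B3LYP-D3(BJ)/def2-SVP in the gas phase that comes to 29.1 kcal/mol.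

B: Where does the step lead?

A: The step ends with a reaction energy in electronic energy between the minima at the two ends of the path at ωB97M-V/def2-TZVP//B3LYP-D3(BJ)/def2-SVP in the gas phase that comes to 26.1 kcal/mol. The geometry level has a reaction energy in electronic energy between the minima at the two ends of the path at B3LYP-D3(BJ)/def2-SVP in the gas phase that comes to 32.7 kcal/mol. The relaxed molecules show a reaction energy in electronic energy between the separate, relaxed molecules of the two sides at ωB97M-V/def2-TZVP//B3LYP-D3(BJ)/def2-SVP in the gas phase that comes to 26.1 kcal/mol. The blind forecast of 20.0 kcal/mol for the reaction energy in electronic energy between the separate, relaxed molecules of the two sides at ωB97M-V/def2-TZVP//B3LYP-D3(BJ)/def2-SVP in the gas phase was 6.1 kcal/mol too low.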